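Look at the reactant as drawn, `C[NH:4][CH:8](C#N)[C:3]#N`, and ask what sits on the reacting atoms. C8 is a carbon bearing one hydrogen, two cyano groups and the amine nitrogen N4. N4 carries a methyl group and a hydrogen. C3 is the carbon of one of the two cyano groups. Now the product, `C[NH+:4]([C:3]#N)[CH-:8]C#N`. What has moved? The cyano group of C3 has left C8 and stands on N4. So N4-C3 forms and C8-C3 breaks, and nothing else in the skeleton changes. N4 is drawn with a positive formal charge, C8 with a negative one, and C8 keeps its other cyano group. The three reacting atoms N4, C8 and C3 make a ring of three atoms at the transition state.

What would you expect from these drawings alone? A forecaster who saw only the structures reasoned that the product, with its separated charges and no solvent around it, should lie high above the neutral reactant. From that the forecaster concluded that the transition state should look like the product and come late on the path. The forecaster argued that the migrating cyano group would stay bound to both neighbours throughout, so that the two bonds should change together. It reasoned that such a single bridged passage would leave room for one continuous stage only. For the height of the barrier the forecaster thought that the sp carbon of a cyano group should bridge poorly, and it expected the cost of separating the charges to come on top of that.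

Now walk the path with me from the reactant end. Two conventions are needed for that. For the energies, the level is B3LYP-D3(BJ)/def2-SVP in the gas phase and the energies are given in electronic energy, unless something else is named; a barrier is counted from the minimum at the reactant end of the path. For the bonding, the charges are IAO charges and the bond orders are of Wiberg's kind, in the IAO basis.

Stop in the middle of the stretch and look at C3, held between its two neighbours: at 50% of the stretch of the path in which the bonds change the electronic energy at B3LYP-D3(BJ)/def2-SVP in the gas phase is 67.0 kcal/mol above the minimum at the reactant end of the path, with N4-C3 at 1.50 Å (bond order 0.71), C8-C3 at 1.66 Å (0.68). Compare the two lengths and the two bond orders there for yourself.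

Next, go on toward the product end and ask what is left of the old link to C8. There, at 95% of that stretch the energy is 69.0 kcal/mol, with N4-C3 at 1.39 Å (bond order 0.99), C8-C3 at 2.05 Å (0.20).

Do the two bonds keep pace with each other? On the sequence, the blind forecast that the two bonds would change together along the path does not hold: along the path N4-C3 changes before C8-C3.

Does the path show any pause on the way? On its shape, the forecast that the path would run in one stage holds: the path has a single stage.

Where does the top of the path lie? On its position, the forecast that the transition state would be late holds: judged by how far the bond changes have come, the transition state is late.

How high is that top? The calculation gives a barrier of 70.7 kcal/mol in electronic energy above the minimum at the reactant end of the path at B3LYP-D3(BJ)/def2-SVP in the gas phase. With the same geometries, the second method gives a barrier of 74.4 kcal/mol in electronic energy above the minimum at the reactant end of the path at ωB97M-V/def2-TZVP//B3LYP-D3(BJ)/def2-SVP in the gas phase. On the height, the blind forecast of 52.0 kcal/mol for the barrier in electronic energy above the minimum at the reactant end of the path at B3LYP-D3(BJ)/def2-SVP in the gas phase came out 18.7 kcal/mol too low.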